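`N#CC[N:5]=[N+:6]=[N-:2].CC[C:8]#[C:9]C`

A cyanomethyl group sits on N5, the azide nitrogen that carries carbon, and the two alkyne carbons bear different alkyl groups, an ethyl group on C8 and a methyl group on C9, in `N#CC[N:5]=[N+:6]=[N-:2].CC[C:8]#[C:9]C>>CC[c:8]1[n:2][n:6][n:5](CC#N)[c:9]1C`. The step drawn here, read from left to right, is a 1,3-dipolar cycloaddition of an azide to an alkyne.

The azide, `N#CC[N:5]=[N+:6]=[N-:2]`, is a chain of three nitrogens. N5 is bonded to the methylene carbon of the cyanomethyl group, N6 stands in the middle with a formal positive charge, and N2 is the free end with a formal negative charge. The cyano group lies one methylene away from N5, and none of its bonds is among those that change. The alkyne, `C[C:9]#[C:8]CC`, has its triple bond inside the chain, with no hydrogen on C8 or C9.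

Two bonds form, and each joins an end of the azide to an alkyne carbon. N5-C9 forms between the nitrogen that bears the cyanomethyl group and the carbon that bears the methyl group. N2-C8 forms between the free end of the azide and the carbon that bears the ethyl group. No bond breaks. N6-N2, drawn double in the azide, and C9-C8, drawn triple in the alkyne, both stay as bonds of the new ring, each at a reduced bond order in the calculation. The product, `CCc1nnn(CC#N)c1C`, has a new five-membered ring with three nitrogens side by side, and the formal charges of the azide are gone.

Barriers from the separated molecules, in electronic energy, in the gas phase, on geometries optimised at B3LYP-D3(BJ)/def2-SVP. From B3LYP-D3(BJ)/def2-SVP to ωB97M-V/def2-TZVP this step's barrier goes from 13.7 kcal/mol to 19.6 kcal/mol: by +5.9 kcal/mol. The 125 steps of its class computed alike show +5.8 kcal/mol in the median for that change, eight of ten between +5.1 kcal/mol and +6.7 kcal/mol: this step lies inside that span. A next step of this class computed alike: its barrier at B3LYP-D3(BJ)/def2-SVP plus the class's median, give or take 0.9 kcal/mol, is what to expect at ωB97M-V/def2-TZVP: it held in eight of ten or more of these steps. Tried on this step: 19.5 kcal/mol expected, 19.6 kcal/mol found at ωB97M-V/def2-TZVP: off by 0.1 kcal/mol, inside the allowance.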